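Here is the step I am looking at, `C[S:6]C(F)(F)F.Fc1cc(F)cc([C:7](=[O:4])[O:9][OH:2])c1>>C[S@:6](C(F)(F)F)=[O:2].Fc1cc(F)cc([C:7]([OH:4])=[O:9])c1`: which bonds change in it, and how far does its barrier depend on the kind of calculation?

Start with what sits at the reacting atoms. In `C[S:6]C(F)(F)F`, S6 carries two carbon groups, a methyl group and a trifluoromethyl group, and it has no bond to oxygen. The other molecule, `[O:4]=[C:7]([O:9][OH:2])c1cc(F)cc(F)c1`, has C7 attached to a benzene ring. C7 bears a double bond to O4 and a single bond to O9. O9 is joined to O2, and O2 carries H2, so O9 and O2 form the peroxide link. The benzene ring has six carbon atoms and carries two fluorine atoms, each meta to C7.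

The step drawn here, read from left to right, is an oxidation of a sulfide or thiophene at sulfur by a peracid.

Now compare the two sides of the arrow. Two bonds form, two break, and the two bonds between C7 and its oxygen atoms change order. O2 is the atom that changes partners: the O2-O9 bond breaks, the O2-H2 bond breaks, and the new S6-O2 bond forms. H2 stays within the peracid's part of the system, where the new H2-O4 bond forms. At the carbon, O9-C7 rises to a double bond and C7-O4 drops to a single bond. The new sulfur-oxygen bond gives `C[S@@:6](=[O:2])C(F)(F)F`, drawn with a definite configuration at S6. The peracid's remainder ends as the carboxylic acid `O=C(O)c1cc(F)cc(F)c1`, with its ring and fluorine atoms as they were.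

Electronic energies in the gas phase, barriers from the separated molecules; both levels on geometries from B3LYP-D3(BJ)/def2-SVP.

The barrier of this step: 10.6 kcal/mol at B3LYP-D3(BJ)/def2-SVP; 10.3 kcal/mol at B3LYP-D3(BJ)/def2-TZVP; the move, -0.3 kcal/mol.

The class's own record, 68 steps computed alike: a median move of +0.6 kcal/mol, eight of ten from -0.5 kcal/mol to +2.1 kcal/mol: this step lies inside that span.

For a next step of this class computed alike: add the class's median to the barrier at B3LYP-D3(BJ)/def2-SVP and allow for 1.5 kcal/mol: in eight of ten or more of these steps the sum lay that near the barrier at B3LYP-D3(BJ)/def2-TZVP.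

On this step itself 10.6 kcal/mol with the median added gives 11.2 kcal/mol, 0.9 kcal/mol from the 10.3 kcal/mol at B3LYP-D3(BJ)/def2-TZVP: within that allowance; taken as it is, the barrier at B3LYP-D3(BJ)/def2-SVP misses that at B3LYP-D3(BJ)/def2-TZVP by 0.3 kcal/mol; this step is itself among the 68 steps counted.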